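How far have the two new bonds come when the two molecules of this step reach the saddle point, and how high does that point lie? The step as drawn is `CS(=O)(=O)[N:4]=[N+:8]=[N-:1].O=C1OCC[C:3]1=[CH2:9]>>CS(=O)(=O)[N:4]1[N:8]=[N:1][C@:3]2(CCOC2=O)[CH2:9]1`. As drawn, from left to right, this step is a 1,3-dipolar cycloaddition of an azide to an alkene. Here partner A is `CS(=O)(=O)[N:4]=[N+:8]=[N-:1]`, which bears N1, N4 and N8, and partner B is `[CH2:9]=[C:3]1CCOC1=O`, which bears C3 and C9. The sulfonyl group sits on N4, N8 is the central nitrogen and N1 the terminal one. C9 is a methylene end, and C3 stands in a five-membered ring next to the carbonyl carbon of the ester group. Two bonds form, N4-C9 and N1-C3, and C3 becomes the atom shared by two rings. N4-N8 and C9-C3 each drop to a single bond. Do both new bonds close in one passage over a single saddle point, or does an intermediate lie between them? The path has a single stage. The optimised saddle point has a single imaginary frequency of 401i cm-1. Its reacting atoms form a ring of five atoms, with N4-C9 at 2.04 Å and N1-C3 at 2.26 Å at the transition state. The closed ring has N4-C9 measuring 1.47 Å at the product end of the path and N1-C3 measuring 1.50 Å. How far has each bond come? Here by bond order is meant the Wiberg bond order in the IAO basis, by charge the IAO charge, at B3LYP-D3(BJ)/def2-SVP. N4-C9 stands at 41% of its change in bond order at the transition state, and N1-C3 stands at 32% of its change in bond order. In the same structure the azide chain and the alkene bond show N4-N8 with a bond order of 1.38, N8-N1 with a bond order of 2.15 and C9-C3 with a bond order of 1.47. This is an early transition state. How high is the climb to this point? Energies are given in electronic energy at ωB97M-V/def2-TZVP//B3LYP-D3(BJ)/def2-SVP in the gas phase and a barrier is counted from the separated molecules, unless something else is named. The calculation gives a barrier of 16.4 kcal/mol in electronic energy above the separated molecules at ωB97M-V/def2-TZVP//B3LYP-D3(BJ)/def2-SVP in the gas phase. What does it cost to bend each partner into shape, and what comes back from their contact? The electronic distortion energy of partner A at B3LYP-D3(BJ)/def2-SVP in the gas phase, 25.6 kcal/mol, is larger than that of partner B, 7.8 kcal/mol. The 25.6 kcal/mol of electronic energy to distort partner A, the 7.8 kcal/mol of electronic energy to distort partner B and the electronic interaction energy of -24.8 kcal/mol between them add up to the barrier of 8.6 kcal/mol in electronic energy above the separated molecules at B3LYP-D3(BJ)/def2-SVP in the gas phase. The step ends with a -29.0 kcal/mol reaction energy in electronic energy between the separate, relaxed molecules of the two sides at ωB97M-V/def2-TZVP//B3LYP-D3(BJ)/def2-SVP in the gas phase.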